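`C=C[C:4]([CH:2]=[CH2:5])=[O:7].C1C[CH:6]=[CH:3]1>>C=C[C:4]1=[CH:2][CH2:5][C@H:3]2CC[C@H:6]2[O:7]1`

`C1CC1[C:4]([CH:2]=[CH2:5])=[O:7].C1C[CH:6]=[CH:3]1>>C1CC1[C:4]1=[CH:2][CH2:5][C@H:3]2CC[C@H:6]2[O:7]1`

One class holds both reactions shown: taken from left to right as drawn, either one is a hetero-Diels-Alder reaction of a heterodiene with an alkene.

Both the vinyl member and the cyclopropyl member have cyclobutene on the left-hand side, with its double bond between C3 and C6. Beside it stands a ketone whose carbonyl carbon C4 carries O7 and a two-carbon alkene arm made of C2 and C5, joined by the double bond C5-C2. On the right-hand side each member has one molecule, in which a six-membered ring of O7, C4, C2, C5, C3 and C6 shares the C3-C6 edge with a four-membered ring. Two bonds are new on the right-hand side: C5-C3 and O7-C6 form. C3-C6 drops to a single bond, C5-C2 drops to a single bond, and C4-O7 drops to a single bond, so the carbonyl group is gone. C2-C4 rises to a double bond. The one group that is changed is a vinyl group in the vinyl member and a cyclopropyl group in the cyclopropyl member. On each side it is bonded directly to C4, an atom whose bonds change. On the right-hand side that atom is a ring atom, bonded to O7 and C2.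

One definition serves both members: right-hand side less left-hand side, taken between the separate, relaxed molecules of the two sides; what is compared throughout is the electronic reaction energy at B3LYP-D3(BJ)/def2-SVP; reactants and products keep their gas-phase structures, and the solvent model is applied to these in a single-point calculation; two reaction energies within 1.0 kcal/mol of each other are too close to call; otherwise the more negative one is named as the lower.

For the reaction energy in the gas phase the calculation returns -38.9 kcal/mol for the vinyl member and -34.6 kcal/mol for the cyclopropyl member; the vinyl member's reaction energy is the lower of the two, by 4.3 kcal/mol.

Taken in a conductor-like polarizable continuum model of toluene, the reaction energy is -37.5 kcal/mol in the vinyl member's case and -33.0 kcal/mol in the cyclopropyl member's; the difference comes to 4.5 kcal/mol, and the lower value belongs to the vinyl member.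

The cyclopropyl member's reaction energy less the vinyl member's equals the energy of an exchange on paper, in which the cyclopropyl member's reaction runs forwards and the vinyl member's backwards.

On going from the gas phase to the conductor-like model of toluene the reaction energy of the vinyl member shifts by +1.4 kcal/mol, the one of the cyclopropyl member by +1.6 kcal/mol; that takes the difference from +4.3 kcal/mol to +4.5 kcal/mol: a change of 0.2 kcal/mol.

Within the class (112 counted pairs from 141 reactions), this change of medium shifts a reaction energy by 1.4 kcal/mol and the difference within a pair by 0.3 kcal/mol, median sizes; in eight pairs out of ten the difference changes by at most 0.7 kcal/mol; ranking is possible in the gas phase for 76 pairs: in the conductor-like model of toluene the ranking comes out the same in 74, opposite in none, too close to call in 2; that count includes this pair.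

On a further pair from this class, the difference in the gas phase serves as the estimate in the conductor-like model of toluene, to within 0.7 kcal/mol eight times out of ten; in 74 of the 76 ranked pairs the lower member stays the same; single reaction energies are shifted at least twice as much, 1.4 kcal/mol against 0.3 kcal/mol in the median; the accuracy of the continuum model is not what these counts test.

Carried over unchanged, this pair's difference would be off by 0.2 kcal/mol, within the 0.7 kcal/mol allowed; the ranking is the same both times: the vinyl member lies lower in the gas phase and in the conductor-like model of toluene.

How often such an estimate holds was counted on some computed cases of the class; for further cases it may hold less often.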